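The bonds to be made and broken in `COC(OC)/[C:5]([CH:9]=[CH2:8])=[CH:1]/[CH:2]=[C:4]=O>>COC(OC)[C:5]1=[CH:9][CH2:8][C:4](=O)[CH:2]=[CH:1]1` are quickly named: C4-C8 forms and no bond breaks. As drawn, from left to right, this step is a six-electron ring closure of a dienylketene to a cyclohexa-2,4-dienone.

On the left stands an open chain. C4 is the ketene carbon, doubly bonded to oxygen and to C2, and it bears no hydrogen. From C2 the chain runs through C1 and C5 to C9 and ends at C8, the methylene end of a vinyl group, which bears two hydrogens. C2, C1 and C9 each bear one hydrogen. C5 bears no hydrogen and carries a dimethoxymethyl group, whose central carbon holds two methoxy groups and one hydrogen. On the right stands a six-membered cyclic ketone with two ring double bonds. The new C4-C8 bond makes C4 the carbonyl carbon, flanked by C2 and C8, and leaves C8 as a ring methylene carbon between C4 and C9. Along the former chain, C4-C2 drops to a single bond and C2-C1 rises to a double bond. C1-C5 drops to a single bond, C5-C9 rises to a double bond, and C9-C8 drops to a single bond.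

All energies are electronic energies in the gas phase; the geometries come from B3LYP-D3(BJ)/def2-SVP and stay the same at both levels; each reaction energy is taken between the reactant and the product, each at its lowest located minimum. From M06-2X/def2-TZVP to ωB97M-V/def2-TZVP this step's reaction energy goes from -22.9 kcal/mol to -25.5 kcal/mol, a shift of -2.6 kcal/mol. In this class, with 127 steps counted, the median shift is -2.3 kcal/mol, with eight of ten between -3.1 kcal/mol and -1.8 kcal/mol; this step is among those counted and lies inside that span. For a further step in this class, its reaction energy at M06-2X/def2-TZVP less 2.3 kcal/mol stands for the one at ωB97M-V/def2-TZVP, allowing 0.8 kcal/mol, that span's farthest reach from its median; what the margin covers is the shift's spread among the counted steps, not the error of either level. Applied to this step, the rule turns -22.9 kcal/mol into -25.2 kcal/mol (less 2.3 kcal/mol); the value computed at ωB97M-V/def2-TZVP is -25.5 kcal/mol; 0.3 kcal/mol apart, inside the margin.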